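`[CH3:3][OH:4].FC(F)[C:1](C1CCC1)=[O:6]>>[CH2:3]=[O:4].FC(F)[C@H:1](C1CCC1)[OH:6]`

`[CH3:3][OH:4].FC(F)[C:1](c1ccccn1)=[O:6]>>[CH2:3]=[O:4].FC(F)[C@@H:1](c1ccccn1)[OH:6]`

Read from left to right, both reactions drawn here are of one class: each is an uncatalysed transfer of two hydrogens from an alcohol to a carbonyl group.

The cyclobutyl member and the 2-pyridyl member differ at one place: the group on C1. In the cyclobutyl member that group is a saturated four-membered carbon ring, joined to C1 through one of its ring carbons. In the 2-pyridyl member it is a six-membered ring of five carbons and one nitrogen, joined to C1 through the ring carbon next to the nitrogen. Everything else is shared. C1 is the carbonyl carbon of a ketone, O6 is its oxygen, and C1 also carries a difluoromethyl group. The partner is methanol, with C3 as its carbon, O4 as its oxygen, H3 as one of the hydrogens on C3 and H4 as the hydrogen on O4. The H3-C3 bond breaks and the H3-C1 bond forms, so H3 passes from carbon to carbon. The O4-H4 bond breaks and the H4-O6 bond forms, so H4 passes from oxygen to oxygen. C3-O4 rises to a double bond, and C1-O6 drops to a single bond. The changed group therefore sits directly on a reacting atom, the one that receives H3. The products are formaldehyde, from C3 and O4, and a secondary alcohol, with the former H3 on C1 and the former H4 on O6.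

The numbers compared are barriers at B3LYP-D3(BJ)/def2-SVP in the gas phase; one set of geometries, from B3LYP-D3(BJ)/def2-SVP, serves both kinds of energy, and the harmonic frequencies come from there too; for either member a barrier is the height above the separated molecules; two barriers that lie 1.0 kcal/mol or less apart count as too close to call; for the free energies every molecule counts as an ideal gas at 1 atm and 298.15 K; from two separated molecules a barrier in free energy also counts the free motion that is lost when the two move as one at the saddle point, which the electronic energy leaves out.

The cyclobutyl member comes to a barrier of 19.3 kcal/mol in electronic energy, the 2-pyridyl member to one of 21.1 kcal/mol; the cyclobutyl member's is the lower by 1.8 kcal/mol.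

For the cyclobutyl member the barrier in free energy is 29.2 kcal/mol, for the 2-pyridyl member it is 29.6 kcal/mol; the gap, 0.4 kcal/mol, is too close to call.

The barriers move by +9.9 kcal/mol for the cyclobutyl member and by +8.5 kcal/mol for the 2-pyridyl member between electronic energy and free energy; the gap, the 2-pyridyl member's barrier less the cyclobutyl member's, goes from +1.8 kcal/mol to +0.4 kcal/mol: a move of 1.4 kcal/mol.

With 251 pairs of 227 reactions of this class counted, barriers move by 9.8 kcal/mol in the median, gaps by 0.5 kcal/mol, each taken without its sign; in eight of ten pairs the gap moves by 0.9 kcal/mol at most; the order that is called in electronic energy, in 135 pairs, stands in free energy in 109, is turned round in none and is too close to call in 26; this pair is among those counted.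

Should a further pair of this class come up, what the gap is in electronic energy serves as the estimate in free energy, and eight of ten stay within 0.9 kcal/mol of that; against a gap's 0.5 kcal/mol, a barrier's own median move is 9.8 kcal/mol: twice as much or more; none of these numbers says how accurate the harmonic treatment is.

This pair's own move of the gap, 1.4 kcal/mol, lies beyond the 0.9 kcal/mol that covers eight cases of ten; the pair's order, called in electronic energy, comes too close to call in free energy.

How often such an estimate holds was counted on some computed cases of the class; for further cases it may hold less often.

B3LYP-D3(BJ)/def2-SVP puts the electronic barriers too low: on the same geometries ωB97M-V/def2-TZVP gives 28.8 kcal/mol for the cyclobutyl member and 30.2 kcal/mol for the 2-pyridyl member.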